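`Cl[B:6](Cl)[CH2:5]/[CH:2]=[CH:9]/Br`

A: Start with the boron, B6. It carries two chlorines and sits on C5, a methylene carbon. C5 is bonded to C2, C2 is double-bonded to C9, and C9 carries the bromine and one hydrogen.

B: So the boron and the bromine begin at opposite ends of a three-carbon chain. What does the step do to them?

A: Here it is as drawn: `Cl[B:6](Cl)[CH2:5]/[CH:2]=[CH:9]/Br>>Cl[B:6](Cl)[C@H:9](Br)[CH:2]=[CH2:5]`.

As drawn, from left to right, this step is a 1,3-borotropic shift of an allylboron compound.

B: Then which bonds change?

A: B6-C9 forms and B6-C5 breaks. C2-C9 drops to a single bond, and C5-C2 rises to a double bond. C5 ends as a terminal methylene, and C9 now holds boron and bromine side by side.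

B: Count the kinds of bond on each side for me.

A: Each side has one carbon-carbon double bond, one carbon-carbon single bond, one bond from boron to carbon and one from bromine to carbon. The carbon that holds the boron and the hybridisation of the carbon that holds the bromine are what differ.

B: Where do the structures of the path come from?

A: The saddle point and the minima on both sides were optimised at B3LYP-D3(BJ)/def2-SVP. Every other level here is a single point on those structures. For what comes next, the level is B3LYP-D3(BJ)/def2-SVP in the gas phase, the energies are given in electronic energy and a barrier is counted from the reactant at its lowest located minimum, unless something else is named.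

B: That leaves two open questions. How high is the barrier to carrying the boron across from C5 to C9, and how far from zero is the energy between the two ends? Take the shifts in the barrier first. What does M06-2X/6-31G(d) do?

A: With B3LYP-D3(BJ)/def2-SVP as the reference, M06-2X/6-31G(d)//B3LYP-D3(BJ)/def2-SVP gives a barrier, counted from the reactant at its lowest located minimum, that is 5.9 kcal/mol lower, in electronic energy in the gas phase.

B: And M06-2X/def2-TZVP, the same functional with the other basis set?

A: With B3LYP-D3(BJ)/def2-SVP as the reference, M06-2X/def2-TZVP//B3LYP-D3(BJ)/def2-SVP gives a barrier, counted from the reactant at its lowest located minimum, that is 4.2 kcal/mol lower, in electronic energy in the gas phase.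

B: Now the other functional, PBE0-D3(BJ)/def2-SVP, on the basis set of the optimisation.

A: With B3LYP-D3(BJ)/def2-SVP as the reference, PBE0-D3(BJ)/def2-SVP//B3LYP-D3(BJ)/def2-SVP gives a barrier, counted from the reactant at its lowest located minimum, that is 5.2 kcal/mol lower, in electronic energy in the gas phase.

B: What are the barriers themselves, beginning from the level of the optimisation?

A: Level after level on the same structures (the saddle point and the minima on both sides, from B3LYP-D3(BJ)/def2-SVP), the barrier in electronic energy above the reactant at its lowest located minimum in the gas phase reads 27.7 kcal/mol at B3LYP-D3(BJ)/def2-SVP, 21.8 kcal/mol at M06-2X/6-31G(d), 23.5 kcal/mol at M06-2X/def2-TZVP and 22.5 kcal/mol at PBE0-D3(BJ)/def2-SVP.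

B: Now the second question. What separates the two ends of the step, with their matching kinds of bond?

A: The calculation starts from a -0.9 kcal/mol reaction energy between the reactant and the product, each at its lowest located minimum, in electronic energy at B3LYP-D3(BJ)/def2-SVP in the gas phase. The single points open with a 0.7 kcal/mol reaction energy between the reactant and the product, each at its lowest located minimum, in electronic energy at M06-2X/6-31G(d)//B3LYP-D3(BJ)/def2-SVP in the gas phase. Next comes a 0.3 kcal/mol reaction energy between the reactant and the product, each at its lowest located minimum, in electronic energy at M06-2X/def2-TZVP//B3LYP-D3(BJ)/def2-SVP in the gas phase. The series closes with a 0.6 kcal/mol reaction energy between the reactant and the product, each at its lowest located minimum, in electronic energy at PBE0-D3(BJ)/def2-SVP//B3LYP-D3(BJ)/def2-SVP in the gas phase.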